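The ring of atoms in which the bonds change has five members at the transition state, and the reaction as drawn shows where they come from: `C/[N:6]=[N+:4](\C)[N-:3]C(=O)C(F)(F)F.FC(F)[C:8]#[CH:2]>>C[N:6]1[N:4](C)[N:3](C(=O)C(F)(F)F)[CH:2]=[C:8]1C(F)F`. Three of them are the nitrogen chain of `C/[N:6]=[N+:4](\C)[N-:3]C(=O)C(F)(F)F`, namely N6, N4 and N3, and two are the alkyne carbons of `[CH:2]#[C:8]C(F)F`, namely C8 and C2. Walk along the chain from one end. N6 carries a methyl group and is drawn with a double bond to N4. N4 carries a second methyl group and a formal plus charge. N3 carries a formal minus charge and the trifluoroacetyl group, whose carbonyl carbon is bonded straight to it. On the alkyne, C8 bears the difluoromethyl group, C2 bears the one hydrogen, and a triple bond joins them.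

What has to happen? The two ends of the chain, N6 and N3, are the atoms that reach the alkyne, and N4 in the middle stays bonded to both. Which end goes to which carbon? The product answers that: `C[N:6]1[C:8](C(F)F)=[CH:2][N:3](C(=O)C(F)(F)F)[N:4]1C` has N6 bonded to C8 and N3 bonded to C2. The difluoromethyl group therefore ends up on the carbon next to N6, and the hydrogen on the carbon next to N3. That makes two new bonds, N6-C8 and N3-C2. Meanwhile N6-N4 drops to a single bond and C8-C2 drops to a double bond. The product as drawn carries no formal charges, and the plus on N4 and the minus on N3 are gone. Nothing leaves either molecule: the methyl groups stay on N6 and N4, and the trifluoroacetyl group stays on N3.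

That leaves one practical question: how high is the pass between the two partners and the product?

Energies are electronic, at B3LYP-D3(BJ)/def2-SVP; the barrier is counted from the complex of the two partners; each number in a solvent rests on single points at the gas-phase geometries and is set against the gas phase; 0.5 kcal/mol or less counts as about the same. The calculation gives this step a barrier of 14.4 kcal/mol in the gas phase. In the conductor-like model acetonitrile leaves the barrier unchanged to the tenth of a kcal/mol and toluene leaves it unchanged to the tenth of a kcal/mol: both count as about the same as in the gas phase. In SMD acetonitrile lowers the barrier by 0.7 kcal/mol and toluene lowers it by 0.9 kcal/mol. Between the conductor-like model and SMD the barrier differs most for toluene: by 0.9 kcal/mol, SMD's being the lower. The charges are IAO charges. The labelled atoms are N6, N4 and N3 of the nitrogen chain and C8 and C2 of the alkyne, and at them N6-C8 and N3-C2 form, N6-N4 drops to a single bond, C8-C2 drops to a double bond, and N4-N3 is drawn single on both sides. Signs aside, the labelled atoms bear 0.26 e less charge at the transition state than at the reactant end of the path. In every 100 steps computed alike whose labelled atoms bear over 0.10 e less charge, signs aside, at the transition state, acetonitrile in the conductor-like model lowers the barrier in 31, raises it in 33 and leaves it about the same in 36: this step belongs to the 36 with about the same barrier; in SMD acetonitrile lowers this step's barrier.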